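Notes to self on what "the barrier" of this cycloaddition means. Start with the drawings. The diene `[CH2:3]=[CH:9]/[CH:6]=[CH:8]/C` has a methyl group on C8, and its other end, C3, is a plain methylene. The dienophile `[CH2:7]=[CH:5]C(N)=O` has the primary amide group on C5, and C7 is an unsubstituted methylene end. C3-C5 forms and C8-C7 forms, which closes the cyclohexene `C[C@H:8]1[CH:6]=[CH:9][CH2:3][C@@H:5](C(N)=O)[CH2:7]1`. In that ring C9-C6 rises to a double bond, while C3-C9, C6-C8 and C5-C7 each drop to a single bond. The reacting atoms form a ring of six at the transition state, which is endo with the diene s-cis.

The forecaster reasoned that the methyl group is a weak donor and that the amide group is a weaker acceptor than an ester or a nitrile. It thought that the s-cis form of the diene costs something against the s-trans form. From this one would expect the barrier of an ordinary thermal cycloaddition with a weakly activated dienophile. For the reaction energy the forecaster argued that two pi bonds turn into two sigma bonds, and it expected the usual energy release of a cycloaddition.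

Convention before any number: energies are given in electronic energy at ωB97M-V/def2-TZVP//B3LYP-D3(BJ)/def2-SVP in the gas phase, unless something else is named, and a barrier is counted from the separated molecules. For the saddle point the calculation finds a barrier of 18.1 kcal/mol in electronic energy above the separated molecules at ωB97M-V/def2-TZVP//B3LYP-D3(BJ)/def2-SVP in the gas phase. On the height of the climb: the blind forecast of 18.0 kcal/mol for the barrier in electronic energy above the separated molecules at ωB97M-V/def2-TZVP//B3LYP-D3(BJ)/def2-SVP in the gas phase lies 0.1 kcal/mol under the calculated value and counts as a hit. The blind forecast of -41.0 kcal/mol for the reaction energy in electronic energy between the separate, relaxed molecules of the two sides at ωB97M-V/def2-TZVP//B3LYP-D3(BJ)/def2-SVP in the gas phase lies 4.3 kcal/mol over the calculated value.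

Starting point of the count next. The two partners can also form a complex, and from that zero the same saddle point has a barrier of 19.2 kcal/mol in electronic energy above the complex of the two partners at ωB97M-V/def2-TZVP//B3LYP-D3(BJ)/def2-SVP in the gas phase. At the geometry's own level, counted from the complex of the two partners the barrier in electronic energy at B3LYP-D3(BJ)/def2-SVP in the gas phase is 2.3 kcal/mol higher than counted from the separated molecules. One caution: in a basis of this size each partner borrows the other's basis functions once the two are close, which lowers the complex and the transition state by a few kcal/mol against the separated molecules (basis-set superposition).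

Then the level of theory, geometries untouched: with the saddle point and the minima on both sides kept as optimised at B3LYP-D3(BJ)/def2-SVP, the barrier in electronic energy above the separated molecules in the gas phase comes to 11.9 kcal/mol at B3LYP-D3(BJ)/def2-SVP, 15.7 kcal/mol at B3LYP-D3(BJ)/def2-TZVP, 15.3 kcal/mol at M06-2X/6-311+G(d,p), 13.9 kcal/mol at M06-2X/6-31G(d) and 18.1 kcal/mol at ωB97M-V/def2-TZVP. As a shift, going from B3LYP-D3(BJ)/def2-SVP to B3LYP-D3(BJ)/def2-TZVP//B3LYP-D3(BJ)/def2-SVP, in electronic energy in the gas phase, raises the barrier, counted from the separated molecules, by 3.8 kcal/mol.

Solvent models come at the end. For acetonitrile, going from the gas phase to the SMD (solvation model based on density) continuum model of acetonitrile at B3LYP-D3(BJ)/def2-SVP, in electronic energy, moves the barrier, counted from the separated molecules, by 0.9 kcal/mol, which counts as about the same. For toluene, going from the gas phase to the SMD (solvation model based on density) continuum model of toluene at B3LYP-D3(BJ)/def2-SVP, in electronic energy, moves the barrier, counted from the separated molecules, by 0.8 kcal/mol, which counts as about the same.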